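How high is the barrier of this step, and how does the quoted value depend on the kind of energy, the level and the medium?

The reaction as drawn is `C/[N+:2]([O-:8])=[CH:9]/C1CC1.COCC[C:3]#[CH:7]>>COCC[C:3]1=[CH:7][C@@H:9](C2CC2)[N:2](C)[O:8]1`. C9 carries a hydrogen and a cyclopropyl group, and it is double-bonded to N2, which bears a methyl group and O8. C7 is the terminal alkyne carbon with its hydrogen, and C3 bears a two-carbon chain ending in a methoxy group. Bonds C9-C7 and O8-C3 form, and the product holds a five-membered ring. The step drawn here, read from left to right, is a 1,3-dipolar cycloaddition of a nitrone to an alkyne.

The forecaster judged the alkyne to be essentially unactivated, since its remote methoxy group should neither activate nor strongly polarize the triple bond. The forecaster reasoned that the frontier orbital gap would be larger than for electron-poor dipolarophiles and that the barrier would be higher. The forecaster also reasoned that two sigma bonds would replace pi bonds and that the weak nitrogen-oxygen bond of the ring would limit the gain. A clearly downhill step should result.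

The level is ωB97M-V/def2-TZVP//B3LYP-D3(BJ)/def2-SVP in the gas phase, the energies are given in electronic energy and a barrier is counted from the separated molecules, unless something else is named. For this step the calculation finds a barrier of 14.9 kcal/mol in electronic energy above the separated molecules at ωB97M-V/def2-TZVP//B3LYP-D3(BJ)/def2-SVP in the gas phase. The blind forecast of 18.0 kcal/mol for the barrier in electronic energy above the separated molecules at ωB97M-V/def2-TZVP//B3LYP-D3(BJ)/def2-SVP in the gas phase lies 3.1 kcal/mol over the calculated value.

Zero-point energy gives a barrier of 15.8 kcal/mol in electronic energy with zero-point energy above the separated molecules at ωB97M-V/def2-TZVP//B3LYP-D3(BJ)/def2-SVP in the gas phase. Enthalpy comes next, with a barrier of 15.3 kcal/mol in enthalpy above the separated molecules at ωB97M-V/def2-TZVP//B3LYP-D3(BJ)/def2-SVP in the gas phase. Free energy then brings a barrier of 28.6 kcal/mol in free energy (harmonic, 1 atm) above the separated molecules at ωB97M-V/def2-TZVP//B3LYP-D3(BJ)/def2-SVP in the gas phase. The treatment of low modes after Grimme gives each vibration an entropy between that of a harmonic oscillator and that of a free rotor, closer to the rotor the softer the vibration, while zero-point energy and enthalpy stay harmonic. This treatment yields a barrier of 29.5 kcal/mol in free energy (low modes after Grimme, 1 atm) above the separated molecules at ωB97M-V/def2-TZVP//B3LYP-D3(BJ)/def2-SVP in the gas phase. The other standard state gives a barrier of 26.7 kcal/mol in free energy (harmonic, 1 M) above the separated molecules at ωB97M-V/def2-TZVP//B3LYP-D3(BJ)/def2-SVP in the gas phase. With both changes in place, the step shows a barrier of 27.6 kcal/mol in free energy (low modes after Grimme, 1 M) above the separated molecules at ωB97M-V/def2-TZVP//B3LYP-D3(BJ)/def2-SVP in the gas phase.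

The level comes next. Level after level on the same structures (the saddle point and the minima on both sides, from B3LYP-D3(BJ)/def2-SVP), the barrier in electronic energy above the separated molecules in the gas phase reads 10.0 kcal/mol at B3LYP-D3(BJ)/def2-SVP, 9.1 kcal/mol at B3LYP-D3(BJ)/6-31G(d), 14.7 kcal/mol at M06-2X/6-311+G(d,p), 15.9 kcal/mol at ωB97X-D/6-311+G(d,p) and 14.9 kcal/mol at ωB97M-V/def2-TZVP. The geometry's own level serves as reference for three comparisons. Set against B3LYP-D3(BJ)/def2-SVP, B3LYP-D3(BJ)/6-31G(d)//B3LYP-D3(BJ)/def2-SVP moves the barrier, counted from the separated molecules, by 0.9 kcal/mol: the two values count as about the same; both barriers are in electronic energy in the gas phase. Set against B3LYP-D3(BJ)/def2-SVP, M06-2X/6-311+G(d,p)//B3LYP-D3(BJ)/def2-SVP raises the barrier, counted from the separated molecules, by 4.7 kcal/mol; both barriers are in electronic energy in the gas phase. Set against B3LYP-D3(BJ)/def2-SVP, ωB97X-D/6-311+G(d,p)//B3LYP-D3(BJ)/def2-SVP raises the barrier, counted from the separated molecules, by 5.9 kcal/mol; both barriers are in electronic energy in the gas phase.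

The continuum media come last, each with two models. At B3LYP-D3(BJ)/def2-SVP, in electronic energy, a conductor-like polarizable continuum model of toluene in place of the gas phase raises the barrier, counted from the separated molecules, by 2.3 kcal/mol, and at B3LYP-D3(BJ)/def2-SVP, in electronic energy, the SMD (solvation model based on density) continuum model of toluene in place of the gas phase raises the barrier, counted from the separated molecules, by 2.4 kcal/mol. At B3LYP-D3(BJ)/def2-SVP, in electronic energy, a conductor-like polarizable continuum model of acetonitrile in place of the gas phase raises the barrier, counted from the separated molecules, by 4.1 kcal/mol, and at B3LYP-D3(BJ)/def2-SVP, in electronic energy, the SMD (solvation model based on density) continuum model of acetonitrile in place of the gas phase raises the barrier, counted from the separated molecules, by 3.7 kcal/mol.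

Last comes where the step leads. The step ends with a -50.0 kcal/mol reaction energy in electronic energy between the separate, relaxed molecules of the two sides at ωB97M-V/def2-TZVP//B3LYP-D3(BJ)/def2-SVP in the gas phase. The blind forecast of -38.0 kcal/mol for the reaction energy in electronic energy between the separate, relaxed molecules of the two sides at ωB97M-V/def2-TZVP//B3LYP-D3(BJ)/def2-SVP in the gas phase lies 12.0 kcal/mol over the calculated value. The path itself has a -42.5 kcal/mol reaction energy in electronic energy between the minima at the two ends of the path at ωB97M-V/def2-TZVP//B3LYP-D3(BJ)/def2-SVP in the gas phase. The same ends show a -38.2 kcal/mol reaction energy in electronic energy between the minima at the two ends of the path at B3LYP-D3(BJ)/def2-SVP in the gas phase.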